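The molecule holds a benzene ring, a cyclopropane ring, a cyclohexane ring and a pyridine ring, and an amide links the first three: `c1n[c:9]([C@:2]2([CH2:6][CH2:8][C@@H:1]([CH2:4][CH2:5]2)[N:3](C2CC2)C(=O)c2ccc(cc2)[C@@](O)(C)C(F)(F)F)[OH:7])ccc1`. The benzene ring bears the amide carbonyl carbon and, opposite it, a carbon with methyl, hydroxyl and trifluoromethyl groups. Amide nitrogen N3 bears the cyclopropane ring and C1 of the cyclohexane ring. C2 stands across that ring from C1 and holds hydroxyl oxygen O7 and pyridine carbon C9. Methylene pairs join these ring carbons along C1-C4-C5-C2 and C1-C8-C6-C2. The motion is a cyclohexane ring leaving its chair. The drawing leaves several questions open. Which groups point axial and which equatorial in the starting chair? Which shape lies at the end of the motion? How far does the ring pucker along the way, and how much energy does the journey take? Both geometries and energies were produced by a neural network potential, OrbMol v2. The chair is the one in which N3 on C1 is equatorial, O7 on C2 is axial and C9 on C2 is equatorial. A chair with an axial group need not be the lower of the ring's two chairs. The two minima are a chair and a twist-boat. The ring's puckering amplitude reads 0.57 Å at the transition state, against 0.58 Å in the chair and 0.76 Å in the twist-boat. Barriers start from the starting minimum, in gas-phase electronic energy. The ring leaves its chair by a climb of 10.5 kcal/mol to the saddle point. The barrier rests on one initial conformer. The second minimum sits 6.1 kcal/mol above the first. The potential approximates ωB97M-V with def2-TZVPD. The twist-boat stands behind a return barrier of 4.4 kcal/mol. Other ways out of this chair, and the other chair, were not computed.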